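A: We begin at the reactant end of the path, with `CCC(=O)c1cc[c:2]([O:6][C:4](=[S:7])SC)cc1`. The benzene ring carries two groups, para to each other. One is a propanoyl group. The other is attached through O6, and ring carbon C2 holds that oxygen.

B: Past O6 I read C4, which bears a double bond to S7 and a methylthio group. S7 has C4 as its one neighbour and stands three bonds away from C2.

A: Now the whole step as drawn: `CCC(=O)c1cc[c:2]([O:6][C:4](SC)=[S:7])cc1>>CCC(=O)c1cc[c:2]([S:7][C:4](SC)=[O:6])cc1`.

B: On the right-hand side, C2 holds S7, and C4 holds O6 through a double bond. So C2-S7 forms and C2-O6 breaks. In the drawing, O6-C4 rises to a double bond and C4-S7 drops to a single bond. The methylthio group stays on C4, and the propanoyl group stays on the ring.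

A: As drawn, from left to right, this step is a 1,3 shift of an aryl group from oxygen to sulfur in O-aryl thiono compounds.

B: The atoms to watch are then C2, O6, C4 and S7. Let us name our terms before any numbers.

A: The setting, unless another is named: electronic energy, B3LYP-D3(BJ)/def2-SVP, the gas phase, with a barrier measured from the minimum at the reactant end of the path. In addition, by bond order is meant the Wiberg bond order in the IAO basis, by charge the IAO charge.

B: Take C2 and its links to S7 and O6 in the stretch of the path where the bonds change. What does the path show for those two links at the opening of that stretch?

A: 4% into the stretch of the path in which the bonds change, the electronic energy at B3LYP-D3(BJ)/def2-SVP in the gas phase stands at 16.3 kcal/mol above the minimum at the reactant end of the path; C2-S7 is 2.58 Å long (bond order 0.07), C2-O6 is 1.46 Å long (0.89).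

B: Where does the transition state lie on that stretch?

A: 48% of the stretch of the path in which the bonds change lies before the transition state.

B: How far have the bond changes come there?

A: Judged by how far the bond changes have come at the transition state, 53% on average (under 40% early, over 60% late), the transition state is central; the per cent of the stretch says where it lies on the way, which is another measure.

B: How high is that saddle point?

A: The path carries a barrier that comes to 38.5 kcal/mol above the minimum at the reactant end of the path, in electronic energy at B3LYP-D3(BJ)/def2-SVP in the gas phase. Alongside it stands a barrier that comes to 39.8 kcal/mol above the minimum at the reactant end of the path, in electronic energy at ωB97M-V/def2-TZVP//B3LYP-D3(BJ)/def2-SVP in the gas phase. The path runs in one stage.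

B: Now return to C2 and its two links, beyond the transition state. What do S7 and O6 show at a point near the close of the stretch?

A: 97% into the stretch of the path in which the bonds change, the electronic energy at B3LYP-D3(BJ)/def2-SVP in the gas phase stands at 11.2 kcal/mol above the minimum at the reactant end of the path; C2-S7 is 1.96 Å long (bond order 0.95), C2-O6 is 2.27 Å long (0.04). At 97% of that stretch the path is not yet at its end: the energy there lies 24.4 kcal/mol above the minimum at the product end of the path. The step has a reaction energy that comes to -13.2 kcal/mol between the minima at the two ends of the path, in electronic energy at B3LYP-D3(BJ)/def2-SVP in the gas phase.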